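Start with what the drawing itself shows: `Br/[CH:2]=[CH:3]/[CH:9]=[CH2:7].O=C/[CH:5]=[CH:1]/c1ccco1>>O=C[C@H:5]1[C@H:2](Br)[CH:3]=[CH:9][CH2:7][C@@H:1]1c1ccco1`. Bromine sits on C2, at one end of the chain C2, C3, C9, C7, and the other end, C7, is a bare methylene. On the other partner, C5 carries the formyl group and C1 carries the furan ring. Two bonds must form, C7-C1 and C2-C5, and a six-membered ring closes. C1-C5 drops to a single bond, C3-C2 drops to a single bond, C7-C9 drops to a single bond, and C9-C3 rises to a double bond.

The step drawn here, read from left to right, is a Diels-Alder reaction.

What could be argued from the structures alone? The forecaster reasoned that the aldehyde would lower the barrier. It reasoned that the furyl group on C1 would somewhat reduce the reactivity of the alkene. It thought that this group and the bromine on C2 would each hinder a forming bond. The forecaster argued that trading two pi bonds for two sigma bonds should release energy. It expected the lost conjugation between the alkene and the furan to trim that release, and the three neighbouring substituents on the new ring should trim it further.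

Before any number, the convention: unless something else is named, an energy here is an electronic energy at ωB97M-V/def2-TZVP on geometries from B3LYP-D3(BJ)/def2-SVP in the gas phase and a barrier is counted from the separated molecules. How high is the barrier? The calculation gives a barrier of 18.7 kcal/mol in electronic energy above the separated molecules at ωB97M-V/def2-TZVP//B3LYP-D3(BJ)/def2-SVP in the gas phase. The blind forecast of 23.5 kcal/mol for the barrier in electronic energy above the separated molecules at ωB97M-V/def2-TZVP//B3LYP-D3(BJ)/def2-SVP in the gas phase lies 4.8 kcal/mol over the calculated value.

Is that the whole answer? Each kind of energy has to be asked about in turn. With zero-point energy the figure becomes a barrier of 20.4 kcal/mol in electronic energy with zero-point energy above the separated molecules at ωB97M-V/def2-TZVP//B3LYP-D3(BJ)/def2-SVP in the gas phase. At the level of the geometries, going from electronic energy to electronic energy with zero-point energy at B3LYP-D3(BJ)/def2-SVP in the gas phase raises the barrier, counted from the separated molecules, by 1.7 kcal/mol. What of enthalpy? The step has a barrier of 19.6 kcal/mol in enthalpy above the separated molecules at ωB97M-V/def2-TZVP//B3LYP-D3(BJ)/def2-SVP in the gas phase. The same question at the level of the geometries has this answer: going from electronic energy to enthalpy at B3LYP-D3(BJ)/def2-SVP in the gas phase moves the barrier, counted from the separated molecules, by 0.9 kcal/mol: the two values count as about the same.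

Free energy comes next, with a barrier of 34.0 kcal/mol in free energy (harmonic, 1 atm) above the separated molecules at ωB97M-V/def2-TZVP//B3LYP-D3(BJ)/def2-SVP in the gas phase. Going from electronic energy to free energy (harmonic, 1 atm) at B3LYP-D3(BJ)/def2-SVP in the gas phase raises the barrier, counted from the separated molecules, by 15.3 kcal/mol. Does the treatment of low modes change that? The Grimme route arrives at a barrier of 34.9 kcal/mol in free energy (low modes after Grimme, 1 atm) above the separated molecules at ωB97M-V/def2-TZVP//B3LYP-D3(BJ)/def2-SVP in the gas phase.

One convention remains open. The standard state of a free energy for dissolved molecules says at what fixed concentration each species is counted. The harmonic route then arrives at a barrier of 32.1 kcal/mol in free energy (harmonic, 1 M) above the separated molecules at ωB97M-V/def2-TZVP//B3LYP-D3(BJ)/def2-SVP in the gas phase. The Grimme route arrives at a barrier of 33.0 kcal/mol in free energy (low modes after Grimme, 1 M) above the separated molecules at ωB97M-V/def2-TZVP//B3LYP-D3(BJ)/def2-SVP in the gas phase.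

How much hangs on the method? Keeping the structures fixed, on the geometries optimised at B3LYP-D3(BJ)/def2-SVP, the saddle point's and those of the minima on both sides, the barrier in electronic energy above the separated molecules in the gas phase comes to 12.9 kcal/mol at B3LYP-D3(BJ)/def2-SVP, 17.9 kcal/mol at B3LYP-D3(BJ)/def2-TZVP, 18.6 kcal/mol at M06-2X/def2-TZVP, 16.2 kcal/mol at ωB97X-D/def2-SVP and 18.7 kcal/mol at ωB97M-V/def2-TZVP. Taken one by one, from B3LYP-D3(BJ)/def2-SVP to B3LYP-D3(BJ)/def2-TZVP//B3LYP-D3(BJ)/def2-SVP the barrier, counted from the separated molecules, rises by 5.0 kcal/mol; both barriers are in electronic energy in the gas phase. Next, from B3LYP-D3(BJ)/def2-SVP to M06-2X/def2-TZVP//B3LYP-D3(BJ)/def2-SVP the barrier, counted from the separated molecules, rises by 5.7 kcal/mol; both barriers are in electronic energy in the gas phase. Then, from B3LYP-D3(BJ)/def2-SVP to ωB97X-D/def2-SVP//B3LYP-D3(BJ)/def2-SVP the barrier, counted from the separated molecules, rises by 3.3 kcal/mol; both barriers are in electronic energy in the gas phase.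

Where does the step lead? The step has a -36.7 kcal/mol reaction energy in electronic energy between the minima at the two ends of the path at ωB97M-V/def2-TZVP//B3LYP-D3(BJ)/def2-SVP in the gas phase. It also has a -30.4 kcal/mol reaction energy in electronic energy between the minima at the two ends of the path at B3LYP-D3(BJ)/def2-SVP in the gas phase. The calculation adds a -41.0 kcal/mol reaction energy in electronic energy between the separate, relaxed molecules of the two sides at ωB97M-V/def2-TZVP//B3LYP-D3(BJ)/def2-SVP in the gas phase. The blind forecast of -29.0 kcal/mol for the reaction energy in electronic energy between the separate, relaxed molecules of the two sides at ωB97M-V/def2-TZVP//B3LYP-D3(BJ)/def2-SVP in the gas phase lies 12.0 kcal/mol over the calculated value.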